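Question: how does `C=C(C)N(O)C(N)=O` split into `C=C(C)N` and `O=C=NO`, what does the transition state look like, and how high does it lie?

A forecaster was shown the structures, the bonds that change, the level and the medium. It was shown no energy, no length and no bond order. The labelled reaction is `C=[C:9](C)[N:7](O)[C:6](=[O:2])[NH2:4]>>C=[C:9](C)[NH2:4].O[N:7]=[C:6]=[O:2]`. As drawn, the amino nitrogen N4 sits on the carbonyl carbon C6, and the hydroxyl-bearing nitrogen N7 links C6 to the alkene carbon C9. In the products N4 sits on C9, and N7, C6 and O2 make up the second fragment. C9-N4 forms, while N7-C9 breaks and C6-N4 breaks. N7-C6 rises to a double bond.

The forecaster pictured a four-membered ring of N4, C6, N7 and C9 in which all of this would happen in a single motion. It reasoned that the migrating nitrogen would have to bridge two carbons whose orbitals point in poorly matched directions. It thought that the stabilisation of the urea unit would be given up before the cumulene of the second fragment could be complete. The hydroxyl group on N7 and the methyl group on C9 were expected to help somewhat, but the forecaster judged that this would not offset the cost of the cyclic array. The barrier was therefore expected to be high. The forecaster argued that the products should lie above the reactant, and it concluded that the transition state would be shifted toward the product side. C6-N4 was accordingly expected to be considerably stretched there, and C9-N4 was expected to be fairly short already.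

Now the calculation, beginning with geometry. The optimised saddle point has a single imaginary frequency of 600i cm-1, and the path runs in one stage. The migrating nitrogen approaches its new carbon to a C9-N4 distance of 1.72 Å at the transition state; the forecast of 1.70 Å for C9-N4 was 0.02 Å too short, which counts as a hit. The bond that N4 leaves starts from a C6-N4 distance of 1.36 Å at the reactant end of the path. At the saddle point the calculation finds a C6-N4 distance of 1.53 Å at the transition state. On this length, the forecast of 1.85 Å for C6-N4 was 0.32 Å too long. The third bond of the ring shows an N7-C9 distance of 1.82 Å.

How far has each bond come? For what follows, the charges are IAO charges and the bond orders are of Wiberg's kind, in the IAO basis, at B3LYP-D3(BJ)/def2-SVP. C9-N4 stands at 53% of its change in bond order at the transition state, and N7-C9 stands at 54% of its change in bond order. C6-N4 stands at 33% of its change in bond order. On average the three forming and breaking bonds stand at 46% of their change in bond order. As to where the saddle point lies on the path, the blind forecast that the transition state would be late does not hold: the transition state is central.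

The energy remains. Throughout, the level is ωB97M-V/def2-TZVP//B3LYP-D3(BJ)/def2-SVP in the gas phase and the energies are given in electronic energy, unless something else is named; a barrier is counted from the minimum at the reactant end of the path. The products are reached with a reaction energy of 27.6 kcal/mol in electronic energy between the minima at the two ends of the path at ωB97M-V/def2-TZVP//B3LYP-D3(BJ)/def2-SVP in the gas phase. The climb to the four-membered ring comes out as a 74.9 kcal/mol barrier in electronic energy above the minimum at the reactant end of the path at ωB97M-V/def2-TZVP//B3LYP-D3(BJ)/def2-SVP in the gas phase. The blind forecast of 55.0 kcal/mol for the barrier in electronic energy above the minimum at the reactant end of the path at ωB97M-V/def2-TZVP//B3LYP-D3(BJ)/def2-SVP in the gas phase was 19.9 kcal/mol too low.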